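`C/[N:8]=[CH:7]/[C:4](C(F)F)=[CH:2]\[O:9][SiH:3](C)C`

A dimethylsilyl group, with one hydrogen and two methyl groups on Si3, sits on O9 in the step `C/[N:8]=[CH:7]/[C:4](C(F)F)=[CH:2]\[O:9][SiH:3](C)C>>C[N:8](/[CH:7]=[C:4](/C(F)F)[CH:2]=[O:9])[SiH:3](C)C`. O9 stands on C2, a carbon with one hydrogen at one end of the C4-C2 double bond. C4 carries a difluoromethyl group and is joined by a single bond to C7, which also bears one hydrogen. C7 is double-bonded to N8, an imine nitrogen with a methyl group. The chain O9, C2, C4, C7, N8 holds five atoms, with O9 and N8 at its ends. The step drawn here, read from left to right, is a 1,5-shift of a silyl group from oxygen to nitrogen. Two bonds to silicon change: N8-Si3 forms and O9-Si3 breaks. Within the chain, C4-C2 drops to a single bond and C7-C4 rises to a double bond. N8-C7 drops to a single bond and C2-O9 rises to a double bond. In the product `C[N:8](/[CH:7]=[C:4](\[CH:2]=[O:9])C(F)F)[SiH:3](C)C`, C2 is an aldehyde carbon, and N8 is an amine nitrogen bearing Si3, its methyl group and C7. Electronic energies in the gas phase, barriers from the reactant at its lowest located minimum; both levels on geometries from B3LYP-D3(BJ)/def2-SVP. +0.3 kcal/mol: by so much this step's barrier moves from B3LYP-D3(BJ)/def2-SVP, 3.9 kcal/mol, to ωB97M-V/def2-TZVP, 4.2 kcal/mol. That move has a median of +0.2 kcal/mol in its class (64 steps computed alike) and runs from -0.7 kcal/mol to +2.1 kcal/mol in eight of ten: this step lies inside that span. In the median the class hardly moves, by +0.2 kcal/mol: what matters is the allowance; what carries over to a next step computed alike is the barrier at B3LYP-D3(BJ)/def2-SVP plus the class's median, with an allowance of 1.9 kcal/mol, as an estimate of the barrier at ωB97M-V/def2-TZVP: eight of ten or more of the counted steps lay inside. If nothing is added, this step's barrier at B3LYP-D3(BJ)/def2-SVP is 0.3 kcal/mol off the one at ωB97M-V/def2-TZVP; the class's median added gives a sum of 4.1 kcal/mol, 0.1 kcal/mol away: within the allowance. This step is one of the 64 steps counted.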